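Two drawings to start: `C=[CH:9][CH2:8][NH:11]CO>>[H]/[C-:8]=[NH+:11]/CO.C=[CH2:9]`, then `C=[CH:5][N:2](N)[NH:1][CH:6]=O>>C=[CH:5][CH:6]=O.[H]/[N:1]=[N:2]/N`. When an allyl amine splits off ethene by a hydrogen shift and a vinyl, formyl-bearing chain of three nitrogens splits off propenal, how close do the two barriers lie in electronic energy, how far apart in free energy, and which of the two is the higher there?

Notes on the first reaction, starting from its reactant `C=[CH:9][CH2:8][NH:11]CO`. It is an open chain of six heavy atoms: a terminal vinyl group, then the methylene carbon C8, then the secondary amine nitrogen N11, then a hydroxymethyl group. C9 is the inner vinyl carbon, the one bonded to C8. C8 carries two hydrogens, and H8 is one of them. Vinyl group plus C8 make an allyl group on nitrogen. N11 bears one hydrogen of its own and the hydroxymethyl carbon. Bonds to hydrogen, counted along the chain: two on the terminal methylene, one on C9, two on C8, one on N11, two on the hydroxymethyl carbon, one on oxygen, nine altogether.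

What changes. Two bonds break: C8-C9 breaks, which detaches the vinyl group from the chain, and C8-H8 breaks. One bond forms: C9-H8 forms, and H8 ends up on the carbon that C8 has let go. C8-N11 rises to a double bond. At the saddle point three of the four named atoms, C8, C9 and H8, form a ring. C8-N11, which rises to a double bond, lies outside that ring. The products: `C=[CH2:9]` is ethene, the old vinyl group with H8 added at C9. The other fragment, `[H]/[C-:8]=[NH+:11]/CO`, keeps the hydroxymethyl group and the hydrogen on N11. In it C8 is left with one hydrogen, a double bond to N11 and a formal negative charge, and N11 bears the formal positive charge. New at the end, then: a separate ethene, a carbon-nitrogen double bond, and a pair of formal charges on neighbouring atoms.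

Now the second reaction, reactant `C=[CH:5][N:2](N)[NH:1][CH:6]=O`. Seven heavy atoms, with three nitrogens in a row. The middle nitrogen, N2, bears the vinyl group through C5 and also a free amino group. N1 bears one hydrogen and the formyl group, whose carbon is C6. Bonds to hydrogen: two on the terminal methylene, one on C5, two on the amino group, one on N1, one on C6, seven altogether.

What changes. Two bonds break: N2-C5 breaks, which takes the vinyl group off nitrogen, and N1-C6 breaks, which takes the formyl group off nitrogen. One bond forms: C6-C5 forms and joins the two carbon groups to each other. N2-N1 rises to a double bond. The reacting atoms C5, N2, N1 and C6 form a ring of four atoms at the saddle point. The products: `C=[CH:5][CH:6]=O` is propenal, vinyl group and formyl group now bonded directly. The other fragment, `[H]/[N:1]=[N:2]/N`, is the chain of three nitrogens with a double bond between N1 and N2, the amino group still on N2 and the hydrogen still on N1. Every hydrogen stays on the atom that held it at the start, and neither product is drawn with a formal charge.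

Side by side, off the drawings alone. Alike: each reactant is one open chain with a terminal vinyl group at one end and an oxygen at the other; in each the vinyl group leaves the atom it was bonded to through its inner carbon; in each two bonds break, one forms, and one bond to nitrogen goes from single to double; each ends in two fragments. Different: one nitrogen against three; a hydroxyl oxygen against a carbonyl oxygen; the vinyl carbon picks up a hydrogen in one case and a formyl carbon in the other; a ring of three reacting atoms with one changing bond outside it against a ring of four; formal charges in one product set and none in the other. Plenty differs between them. Read off the drawings, one or more of the bonds that form or break in the first reaction end at a hydrogen atom, in the second reaction none does; both start from one molecule and end as more than one.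

Each barrier is counted from the minimum at the reactant end of the path; all stand at ωB97M-V/def2-TZVP on geometries from B3LYP-D3(BJ)/def2-SVP in the gas phase. Temperature 298.15 K; zero-point and thermal terms from a frequency calculation at B3LYP-D3(BJ)/def2-SVP. The first reaction's barrier in kcal/mol: electronic energy 81.0; with zero-point energy 76.1; enthalpy 76.6; free energy (harmonic, 1 atm) 75.3; free energy (low modes after Grimme, 1 M) 75.6. The barrier of the second reaction, kind by kind, in kcal/mol: 81.0 (electronic energy), 78.5 (with zero-point energy), 78.0 (enthalpy), 79.3 (free energy, harmonic, 1 atm), 79.1 (free energy, low modes after Grimme, 1 M). Moving the standard state from 1 atm to 1 M leaves both free-energy barriers as they are: in each reaction one species goes in and one saddle point comes out. What is left of the last step once the standard state is set aside, +0.3 in the first reaction and -0.2 kcal/mol in the second, is the low modes' treatment after Grimme.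

For the allyl amine that passes H8 from C8 to C9, -4.9 kcal/mol is the first reaction's zero-point step; the 830 reactions from one molecule, where a hydrogen goes from carbon to carbon, have a median of -3.7, with the first tenth at -5.2 and the last at -2.7 kcal/mol: it lies between the two tenths. With the vinyl and formyl carbons joining across the ring of four atoms, the second reaction's zero-point step, -2.5 kcal/mol, lies between the first and the last tenth of the 2,894 reactions from one molecule with no hydrogen among the atoms whose bonds form or break, whose changing bonds close a ring of four: median -1.9, first and last tenth -3.3 and -0.8 kcal/mol. Putting the ethene-forming cleavage next to the propenal-forming one, with zero-point energy the first reaction's barrier changes by -4.9 and the second reaction's by -2.5 kcal/mol: the lower step, by 2.4 kcal/mol, is the first reaction's. Counting the bonds to hydrogen off the drawings and keeping an eye on C8-H8, which breaks, the first reaction has nine modes above 2,500 cm-1 in the reactant and eight at the saddle point; the second has seven and seven; in both the first count equals the number of bonds to hydrogen atoms; C8-H8, the one bond to hydrogen that breaks in the first reaction, stands beside one such mode that is missing at its saddle point; the second reaction has no bond to hydrogen that breaks and keeps every such mode. Hydrogen stretches on one side, everything else on the other: of the two zero-point steps the modes above 2,500 cm-1 give -4.1 in the first reaction and -0.6 kcal/mol in the second, 3.5 kcal/mol apart, the lower in the first reaction; all other modes together give -0.8 in the first and -1.9 kcal/mol in the second. For my pair, one hydrogen shift from carbon to carbon and one ring of two carbons and two nitrogens, as in 78 of 100 pairs of this kind, the reaction with a hydrogen among the atoms whose bonds form or break has the lower zero-point step. The modes above 2,500 cm-1 are the stretches of the bonds to hydrogen; in the first reaction the hydrogen whose bond breaks has no such stretch at the saddle point, and that stretch's zero-point energy comes off the barrier. Back to the opening question on the allyl amine and the chain of three nitrogens: the two barriers, within 1.0 kcal/mol of each other in electronic energy, lie 3.5 kcal/mol apart in free energy (low modes after Grimme, 1 M), the second reaction's the higher.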